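`C[N:7]1[CH2:4][C@:8](C)(c2cccc(C#N)c2)[C:9]1=O`

Start with what has to change: two bonds have to break, C8-C9 and C4-N7, and no bond forms between atoms that stood apart. Here is the step as drawn, with labels on the reacting atoms: `C[N:7]1[CH2:4][C@:8](C)(c2cccc(C#N)c2)[C:9]1=O>>C[N:7]=[C:9]=O.C[C:8](c1cccc(C#N)c1)=[CH2:4]`. The step drawn here, read from left to right, is a [2+2] cycloreversion of a beta-lactam to an alkene and an isocyanate.

Read the left-hand side with me. You have a four-membered ring of N7, C4, C8 and C9. Its four bonds are C4-N7, C8-C4, C8-C9 and N7-C9. C9 carries the carbonyl oxygen, N7 carries a methyl group, and C4 is a methylene. C8 is the stereocentre, and it carries a methyl group and a phenyl ring with a cyano group in the meta position.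

Now read the right-hand side. Break C8-C9 and C4-N7 and two molecules remain. One holds N7 and C9 with the oxygen and the methyl group of N7: that is `C[N:7]=[C:9]=O`, the isocyanate. The other holds C4 and C8 with everything that C8 carried: that is `[CH2:4]=[C:8](C)c1cccc(C#N)c1`, the alkene. In the isocyanate N7-C9 rises to a double bond, and in the alkene C8-C4 rises to a double bond. The methyl groups, the aryl ring and the cyano group ride along, with their own bonds drawn alike on both sides. So your eyes belong on four atoms: C4, N7, C8 and C9.

You are now ready to walk the path, beginning at the reactant end. For the energies, the setting, unless another is named: electronic energy, B3LYP-D3(BJ)/def2-SVP, the gas phase, with a barrier measured from the minimum at the reactant end of the path. For the bonds, bond orders are Wiberg bond orders in the IAO basis. Put your finger on C8-C9 and C4-N7: 4% of the way along the stretch of the path in which the bonds change, the electronic energy at B3LYP-D3(BJ)/def2-SVP in the gas phase lies 20.5 kcal/mol above the minimum at the reactant end of the path; C8-C9 measures 1.57 Å (bond order 0.85), C4-N7 measures 1.68 Å (0.89). The path has a single stage.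

Where does the transition state lie? 64% of the stretch of the path in which the bonds change lies before the transition state. Early or late is judged here by the bond orders: on average the two breaking bonds have come 64% of their way at the transition state (early under 40%, late over 60%), which makes it late; the place on the way, in per cent of the stretch, is a second measure.

And how high does it stand? The climb comes out as a 55.2 kcal/mol barrier above the minimum at the reactant end of the path, in electronic energy at B3LYP-D3(BJ)/def2-SVP in the gas phase. Beside that number stands a 58.3 kcal/mol barrier above the minimum at the reactant end of the path, in electronic energy at ωB97M-V/def2-TZVP//B3LYP-D3(BJ)/def2-SVP in the gas phase.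

What do C8-C9 and C4-N7 look like beyond the transition state? 73% of the way along the stretch of the path in which the bonds change, the electronic energy at B3LYP-D3(BJ)/def2-SVP in the gas phase lies 53.6 kcal/mol above the minimum at the reactant end of the path; C8-C9 measures 2.07 Å (bond order 0.25), C4-N7 measures 2.20 Å (0.16). At 73% of that stretch the path is not yet at its end: the energy there lies 46.2 kcal/mol above the minimum at the product end of the path. The calculation closes on a reaction energy that comes to 7.4 kcal/mol between the minima at the two ends of the path, in electronic energy at B3LYP-D3(BJ)/def2-SVP in the gas phase.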